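The question: for the step drawn below, how high is the barrier, how long are the changing bonds at the transition state, and what does that transition state look like?

The forecaster could see the structures, the bonds that change, the level, the medium and what was asked, and it could see no number of the calculation. The step as drawn is `C[CH:7](C)[C:2]1([Se@@:1](C)=[O:8])CCCC1>>C[C:7](C)=[C:2]1CCCC1.C[Se:1][OH:8]`. As drawn, from left to right, this step is a selenoxide syn elimination.

Reading the structures comes first. C2 is a carbon of a five-membered ring, and it bears two substituents outside that ring. One is Se1, which carries a methyl group and the oxygen O8. The other is the isopropyl carbon C7, which carries two methyl groups and H7. Three bonds are drawn to change: H7-O8 forms, while H7-C7 and C2-Se1 break. Se1-O8 drops to a single bond, C7-C2 rises to a double bond, and the ring stays intact in the alkene `C[C:7](C)=[C:2]1CCCC1`. Se1 leaves with its methyl group, O8 and H7 as `C[Se]O`.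

The forecaster pictured one concerted cyclic transfer of H7 from C7 to O8. The forecaster reasoned that a basic oxygen built into the leaving group should keep the barrier down. The forecaster argued that C2 should flatten as selenium departs and that this should lower the barrier further. From these points it guessed a value for the barrier in electronic energy. The forecaster reasoned that C2-Se1 would be stretched but unbroken at the transition state, since that bond should be long and soft. The forecaster expected the hydrogen transfer to be part of the way done at that point, with H7-O8 partly formed. The forecaster concluded that the concerted hydrogen transfer should give a central transition state.

The calculation takes up these questions in turn. The level is PBE0-D3(BJ)/def2-TZVP//B3LYP-D3(BJ)/def2-SVP in the gas phase, the energies are given in electronic energy and a barrier is counted from the reactant at its lowest located minimum, unless something else is named. By bond order is meant the Wiberg bond order in the IAO basis, by charge the IAO charge, at B3LYP-D3(BJ)/def2-SVP. For the climb from the reactant, the calculation gives a barrier of 22.2 kcal/mol above the reactant at its lowest located minimum, in electronic energy at PBE0-D3(BJ)/def2-TZVP//B3LYP-D3(BJ)/def2-SVP in the gas phase. The blind forecast of 22.0 kcal/mol for the barrier in electronic energy above the reactant at its lowest located minimum at PBE0-D3(BJ)/def2-TZVP//B3LYP-D3(BJ)/def2-SVP in the gas phase proved 0.2 kcal/mol too low, which counts as a hit.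

The bond to selenium comes next. The optimised structures have C2-Se1 at 2.08 Å at the reactant end of the path and C2-Se1 at 2.60 Å at the transition state. The forecast of 2.45 Å for C2-Se1 proved 0.15 Å too short, which counts as a hit.

Now the hydrogen in transit. On the carbon side, the structures have H7-C7 at 1.11 Å at the reactant end of the path and H7-C7 at 1.26 Å at the transition state. On the oxygen side, the computed path has H7-O8 at 0.98 Å at the product end of the path and H7-O8 at 1.37 Å at the transition state. Concerning the new bond to oxygen, the forecast of 1.30 Å for H7-O8 proved 0.07 Å too short, which counts as a hit.

What do the atoms that trade partners carry? The selenium and the oxygen begin with 1.02 e on Se1 at the reactant end of the path and -0.86 e on O8. The same two atoms then carry 0.65 e on Se1 at the transition state and -0.73 e on O8. The ring carbon begins with -0.08 e on C2 at the reactant end of the path, and the computed structure then has 0.05 e on C2 at the transition state. The migrating hydrogen begins with 0.15 e on H7 at the reactant end of the path, and the computed structure then has 0.22 e on H7 at the transition state.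

How far have the bonds come at that point? The structure carries H7-O8 with a bond order of 0.34, H7-C7 with a bond order of 0.54 and C2-Se1 with a bond order of 0.38. Between the two bonds that break, the bond order of H7-C7 at the transition state, 0.54, is larger than that of C2-Se1, 0.38. For the two alkene carbons, the calculation has C7-C2 with a bond order of 1.25 at the transition state. H7-O8 stands at 38% of its change in bond order, and H7-C7 stands at 40% of its change in bond order. C2-Se1 stands at 51% of its change in bond order. At the transition state, H7-C7 and H7-O8 are about equally far along, and along the path H7-C7 and H7-O8 change together. The three forming and breaking bonds have made 43% of their change in bond order on average at the transition state. The path runs in one stage. The blind forecast that the transition state would be central holds: this is a central transition state.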